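Notes to self on this one: `[Br-:6].C[S@+:7](CC1CC1)[CH3:4]>>[Br:6][CH3:4].C[S:7]CC1CC1`. Start with the left side. Br6 is a free bromide with a formal negative charge. S7 carries the formal positive charge and has three carbon groups on it: the methyl carbon C4, a second methyl group, and a cyclopropylmethyl group. C4 has three hydrogens and S7 as its only heavy neighbour. The cyclopropane ring hangs on the methylene carbon attached to S7, one atom away from the sulfur. On the right side, C4 sits on bromine in bromomethane, and S7 is a neutral sulfide that keeps the other methyl group and the cyclopropylmethyl group. Br6-C4 forms and C4-S7 breaks in the same step.

As drawn, from left to right, this step is a bimolecular nucleophilic substitution at an onium salt by an anion.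

What would one expect from the structures alone? The forecaster pictured bromide reaching C4 from the side opposite S7. It thought the cyclopropylmethyl group would act as a spectator. The forecaster judged bromide a decent nucleophile in this medium. At the saddle point, bromine and sulfur should both be partly bonded to C4. The forecaster reasoned that charge spread over those two atoms would lose some continuum stabilisation, and it expected this to push the barrier up somewhat. For the driving force, the forecaster reasoned that an anion and a cation would end up as neutral products. It thought the continuum would stabilise the separated ions heavily, and it expected this to shrink the driving force. The forecaster reasoned that a methyl sulfonium ion would alkylate well, and it expected the products to lie below the separated ions.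

Now to the energies: the level is ωB97M-V/def2-TZVP//B3LYP-D3(BJ)/ma-def2-SVP (with p functions on hydrogen) in a conductor-like polarizable continuum model of acetonitrile, the energies are given in electronic energy and a barrier is counted from the separated molecules, unless something else is named; the geometries were optimised in that medium too. The climb to the saddle point comes out as a barrier of 25.8 kcal/mol in electronic energy above the separated molecules at ωB97M-V/def2-TZVP//B3LYP-D3(BJ)/ma-def2-SVP (with p functions on hydrogen) in a conductor-like polarizable continuum model of acetonitrile. On that height, the blind forecast of 20.0 kcal/mol for the barrier in electronic energy above the separated molecules at ωB97M-V/def2-TZVP//B3LYP-D3(BJ)/ma-def2-SVP (with p functions on hydrogen) in a conductor-like polarizable continuum model of acetonitrile came out 5.8 kcal/mol too low.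

The separated molecules are one possible zero. The two partners also form a complex, and that gives a second one. The same saddle point then carries a barrier of 28.8 kcal/mol in electronic energy above the complex of the two partners at ωB97M-V/def2-TZVP//B3LYP-D3(BJ)/ma-def2-SVP (with p functions on hydrogen) in a conductor-like polarizable continuum model of acetonitrile. The distance between the two zeros has its own number too. Counted from the complex of the two partners the barrier in electronic energy at B3LYP-D3(BJ)/ma-def2-SVP (with p functions on hydrogen) in a conductor-like polarizable continuum model of acetonitrile is 2.6 kcal/mol higher than counted from the separated molecules. The depth of the complex is no sharp number here: in a double-zeta basis close partners borrow each other's basis functions, and that lowers both the complex and the transition state by a few kcal/mol against the separated molecules.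

Next question: what happens when the structures stay frozen and only the method changes? Keeping the structures of the saddle point and of the minima on both sides as B3LYP-D3(BJ)/ma-def2-SVP (with p functions on hydrogen) gave them, the barrier in electronic energy above the separated molecules in a conductor-like polarizable continuum model of acetonitrile is 21.1 kcal/mol at B3LYP-D3(BJ)/ma-def2-SVP (with p functions on hydrogen), 21.0 kcal/mol at B3LYP-D3(BJ)/def2-TZVP, 25.3 kcal/mol at M06-2X/def2-TZVP and 25.8 kcal/mol at ωB97M-V/def2-TZVP.

Last, where the step leads. The step has a 9.7 kcal/mol reaction energy in electronic energy between the separate, relaxed molecules of the two sides at ωB97M-V/def2-TZVP//B3LYP-D3(BJ)/ma-def2-SVP (with p functions on hydrogen) in a conductor-like polarizable continuum model of acetonitrile. The blind forecast of -10.0 kcal/mol for the reaction energy in electronic energy between the separate, relaxed molecules of the two sides at ωB97M-V/def2-TZVP//B3LYP-D3(BJ)/ma-def2-SVP (with p functions on hydrogen) in a conductor-like polarizable continuum model of acetonitrile came out 19.7 kcal/mol too low. The path shows an 11.2 kcal/mol reaction energy in electronic energy between the minima at the two ends of the path at ωB97M-V/def2-TZVP//B3LYP-D3(BJ)/ma-def2-SVP (with p functions on hydrogen) in a conductor-like polarizable continuum model of acetonitrile. The same path carries an 11.6 kcal/mol reaction energy in electronic energy between the minima at the two ends of the path at B3LYP-D3(BJ)/ma-def2-SVP (with p functions on hydrogen) in a conductor-like polarizable continuum model of acetonitrile.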